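`COCC[S:9]C.CC(=O)[CH2:2][Br:7]`

Let's start with what you can read straight off the drawing. You have two molecules. In the first, the sulfur S9 carries a methyl group on one side and, on the other, a two-carbon chain that ends in a methoxy group. In the second, the methylene carbon C2 carries the bromine Br7 on one side and, on the other, a carbonyl carbon that also bears a methyl group. So the ether oxygen stands two carbons away from S9, and the carbonyl group stands right next to C2.

Here is the reaction as drawn: `COCC[S:9]C.CC(=O)[CH2:2][Br:7]>>COCC[S@+:9](C)[CH2:2]C(C)=O.[Br-:7]`. As drawn, from left to right, this step is a bimolecular alkylation of a sulfide by an alkyl halide to a sulfonium salt.

Which bonds must change? S9-C2 forms and C2-Br7 breaks. As drawn, Br7 leaves as bromide and S9 carries a positive charge.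

Now ask what a forecaster would say from the structures alone. One would expect S9 to attack C2 from the side opposite Br7, with the bromide leaving. The forecaster reasoned that such a displacement should pass through a single transition state with no intermediate, so the path should run in one stage. The forecaster reasoned that the two bond changes were coupled through the same carbon, so neither should clearly come before the other. The forecaster expected a central transition state. The forecaster argued that the carbonyl next to C2 should help the attack and that bromide should leave well, and it guessed a figure for the barrier from the complex.

Now follow the calculation along the path. What follows is electronic energy at B3LYP-D3(BJ)/ma-def2-SVP (with p functions on hydrogen) in a conductor-like polarizable continuum model of acetonitrile wherever nothing else is named, with each barrier counted from the complex of the two partners; the geometries were optimised in that medium too. The bond orders are of Wiberg's kind, in the IAO basis and the charges are IAO charges.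

Keep your eye on the two bonds at C2, S9-C2 and C2-Br7. 1% into the stretch of the path in which the bonds change, the electronic energy at B3LYP-D3(BJ)/ma-def2-SVP (with p functions on hydrogen) in a conductor-like polarizable continuum model of acetonitrile stands at 2.8 kcal/mol above the complex of the two partners; S9-C2 is 2.93 Å long (bond order 0.05), C2-Br7 is 2.04 Å long (0.89).

Where does the transition state lie? The transition state comes at 48% of the stretch of the path in which the bonds change. The blind forecast that the transition state would be central holds: judged by how far the bond changes have come at the transition state, 48% on average (under 40% early, over 60% late), the transition state is central; the per cent of the stretch says where it lies on the way, which is another measure. As for the shape of the path, the blind forecast that the path would run in one stage holds: the path runs in one stage.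

How high is the climb to the transition state? The calculation gives an 18.2 kcal/mol barrier in electronic energy above the complex of the two partners at ωB97M-V/def2-TZVP//B3LYP-D3(BJ)/ma-def2-SVP (with p functions on hydrogen) in a conductor-like polarizable continuum model of acetonitrile. Computed along the path itself, the climb is an 11.7 kcal/mol barrier in electronic energy above the complex of the two partners at B3LYP-D3(BJ)/ma-def2-SVP (with p functions on hydrogen) in a conductor-like polarizable continuum model of acetonitrile. The blind forecast of 14.0 kcal/mol for the barrier in electronic energy above the complex of the two partners at B3LYP-D3(BJ)/ma-def2-SVP (with p functions on hydrogen) in a conductor-like polarizable continuum model of acetonitrile was 2.3 kcal/mol too high.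

Turn now to the sequence of the two bond changes: the blind forecast that the two bonds would change together along the path is left without a verdict here.

Come back to S9 and Br7, the two atoms on C2. 95% into the stretch of the path in which the bonds change, the electronic energy at B3LYP-D3(BJ)/ma-def2-SVP (with p functions on hydrogen) in a conductor-like polarizable continuum model of acetonitrile stands at 0.1 kcal/mol below the complex of the two partners; S9-C2 is 1.96 Å long (bond order 0.87), C2-Br7 is 2.91 Å long (0.06). The point at 95% of that stretch is not the path's end: its energy stands 5.5 kcal/mol above the minimum at the product end of the path. The step has a reaction energy of -5.6 kcal/mol in electronic energy between the minima at the two ends of the path at B3LYP-D3(BJ)/ma-def2-SVP (with p functions on hydrogen) in a conductor-like polarizable continuum model of acetonitrile.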